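The bonds that have to be made and broken are read from the reaction as drawn, `CO[C:3]1=[N:8][C@@H:6]([Si](C)(C)C)[CH2:2]1>>CO[C:3](/[N:8]=[CH:6]\[Si](C)(C)C)=[CH2:2]`. On the left stands a four-membered ring of C2, C3, N8 and C6. C3 carries the methoxy group and is doubly bonded to N8; C6 carries one hydrogen and the trimethylsilyl group; C2 is a methylene group that links C6 to C3. On the right stands an open chain of the same four atoms: the methylene end C2, then C3 with its methoxy group, then N8, then C6 with its hydrogen and silyl group. One bond breaks: C2-C6, the ring bond between the methylene carbon and the carbon that bears silicon. No new pair of atoms becomes bonded, and no atom or group leaves, which makes the step an isomerisation, with one molecule on each side. The remaining changes lie in the bonds of the ring. C2-C3 rises to a double bond. N8-C6 rises to a double bond. C3-N8 drops to a single bond. In terms of electrons, two pairs are in play: the pair of C2-C6 ends up in C2-C3, and the second pair of C3-N8 ends up in N8-C6. The methoxy group on C3 and the silyl group on C6 stay attached throughout. C6 is a stereocentre in the ring as drawn. In the chain as drawn it is no stereocentre, and the silyl group and C3 stand on the same side of N8-C6. How high is the barrier to this ring opening?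

Each number in a solvent rests on single points at the gas-phase geometries, in electronic energy at B3LYP-D3(BJ)/def2-SVP, and is set against the gas phase; the barrier is counted from the minimum at the reactant end of the path; up to 0.5 kcal/mol counts as about the same. The calculation gives a barrier of 33.4 kcal/mol in the gas phase for this ring opening. Acetonitrile raises the barrier by 0.6 kcal/mol in the conductor-like model and raises it by 1.4 kcal/mol in SMD. Toluene raises the barrier by 0.3 kcal/mol in the conductor-like model and raises it by 1.1 kcal/mol in SMD: the first counts as about the same as in the gas phase. In the conductor-like model the barrier comes out about the same in acetonitrile and in toluene: 0.3 kcal/mol apart. The charges are IAO charges. The labelled atoms are C2, the methylene carbon; C3, the ring carbon with the methoxy group; N8, the ring nitrogen; and C6, the ring carbon with the silyl group; at them C2-C6 breaks, C2-C3 rises to a double bond, N8-C6 rises to a double bond and C3-N8 drops to a single bond. The labelled atoms bear about as much charge, whatever its sign, at the transition state as at the reactant end of the path. Of every 100 steps computed alike whose labelled atoms bear about as much charge, signs aside, at the transition state, acetonitrile in the conductor-like model lowers the barrier in 51, leaves it about the same in 33 and raises it in 16: this step is one of the 16 with the higher barrier; in SMD acetonitrile raises this step's barrier.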